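`C[C:4](C)=[S+:5][O-:3].FC(F)[C:7]#[CH:1]`

Start with what sits where. On the sulfine, C4 carries two methyl groups and is double-bonded to S5, and S5 carries O3, with the positive charge drawn on sulfur and the negative charge on oxygen. On the alkyne, C7 carries the difluoromethyl group and C1 is the end of the triple bond, with a lone hydrogen on it. So one carbon of the triple bond has a substituent and the other has none, and the two ends of the sulfine, C4 and O3, are joined through S5.

The reaction as drawn is `C[C:4](C)=[S+:5][O-:3].FC(F)[C:7]#[CH:1]>>C[C:4]1(C)[S:5][O:3][CH:1]=[C:7]1C(F)F`. As drawn, from left to right, this step is a 1,3-dipolar cycloaddition of a sulfine (a thiocarbonyl oxide) to an alkyne.

The product is a five-membered ring, with the two methyl groups on one ring carbon and the difluoromethyl group on the next. Reading the labels, C4 joins C7 and O3 joins C1, and those are the two new bonds. C4-S5 drops to a single bond, and C7-C1 drops to a double bond. S5-O3 is drawn as a single bond on both sides of the arrow.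

Three things are open for a chemist holding this drawing. Where along the path does the transition state lie? How high is the barrier? At what point of the path does each of the two new bonds reach the middle of its change?

The level is B3LYP-D3(BJ)/def2-SVP in the gas phase and the energies are given in electronic energy, unless something else is named; a barrier is counted from the complex of the two partners. By bond order is meant the Wiberg bond order in the IAO basis.

The two distances to watch are C4-C7 and O3-C1, each with its bond order. In the calculation, at 2% of the stretch of the path in which the bonds change the electronic energy at B3LYP-D3(BJ)/def2-SVP in the gas phase is 10.6 kcal/mol above the complex of the two partners, with C4-C7 at 2.77 Å (bond order 0.05), O3-C1 at 2.39 Å (0.09).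

The next thing to look for is the top of the barrier. The transition state lies at 38% of the stretch of the path in which the bonds change. Crossing this saddle point takes a barrier in electronic energy above the complex of the two partners at B3LYP-D3(BJ)/def2-SVP in the gas phase that comes to 19.6 kcal/mol. Beside that number stands a barrier in electronic energy above the complex of the two partners at ωB97M-V/def2-TZVP//B3LYP-D3(BJ)/def2-SVP in the gas phase that comes to 27.0 kcal/mol. Judged by how far the bond changes have come, the transition state is early. Along the path the bonds change in one stage.

Now the two new bonds, each taken on its own. C4-C7 reaches half of its change at 54% of the stretch of the path in which the bonds change, and O3-C1 reaches half of its change at 49% of that stretch.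

The same pair of distances is the next thing to look at, on the other side of the saddle point. The calculation has it that at 49% of the stretch of the path in which the bonds change the electronic energy at B3LYP-D3(BJ)/def2-SVP in the gas phase is 17.1 kcal/mol above the complex of the two partners, with C4-C7 at 2.29 Å (bond order 0.42), O3-C1 at 1.84 Å (0.57). The point at 49% of that stretch is not the path's end: its energy stands 72.3 kcal/mol above the minimum at the product end of the path. The step comes with a -55.2 kcal/mol reaction energy in electronic energy between the minima at the two ends of the path at B3LYP-D3(BJ)/def2-SVP in the gas phase. The def2-SVP basis is too small for the bonds of oxidised sulfur. This step's reaction energy is better taken from ωB97M-V/def2-TZVP, which on the same geometries gives -46.3 kcal/mol.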